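For the step `O=Cc1[nH]c[n:9][cH:2]1>>O=Cc1[nH][cH+][nH:9][c-:2]1`, which bonds change, and how high is its barrier? N9-H2 has to be made and C2-H2 has to be broken. In this step, as in every member of its class, a hydrogen-nitrogen bond forms and a carbon-hydrogen bond breaks; the members are steps that start from one molecule, all from two public data sets and recomputed here. For the class it counts which bonds change and which of them share an atom, nothing else in the molecule; no member has more than 9 non-hydrogen atoms. The reactant `O=Cc1[cH:2][n:9]c[nH]1` is a five-membered ring of three carbons and two nitrogens, with a formyl group on one of the ring carbons. One ring nitrogen bears a hydrogen and stands next to the formyl-bearing carbon. The other ring nitrogen is N9, which bears no hydrogen in the reactant. C2 is bonded to N9, to the formyl-bearing carbon and to H2. The remaining ring carbon stands between the two nitrogens and bears one hydrogen. The two changing bonds share H2, and its two partners, C2 and N9, are directly bonded to each other. The product `O=Cc1[c-:2][nH:9][cH+][nH]1` has the former H2 on N9, which gives two ring nitrogens that each bear a hydrogen. C2 now bears no hydrogen and is drawn with a formal negative charge. The ring carbon between the two nitrogens is drawn with a formal positive charge. In this class one molecule passes through the saddle point; its barriers here are measured from the minimum at the reactant end of the path, at B3LYP-D3(BJ)/def2-SVP, gas phase, on that level's own geometries and harmonic frequencies. At absolute zero the vibrations still hold energy, the zero-point energy; its change up to the saddle point corrects the electronic barrier. This step's barrier: 86.5 kcal/mol in electronic energy, 82.3 kcal/mol with zero-point energy; the correction is -4.2 kcal/mol. In the 197 steps counted for this class the median correction is -3.7 kcal/mol, four in five from -4.3 kcal/mol to -3.2 kcal/mol; this step's correction lies inside that range. The rule to carry over: electronic barrier less 3.7 kcal/mol gives the barrier with zero-point energy, within 0.6 kcal/mol for at least four in five counted steps. Here: 86.5 kcal/mol less 3.7 kcal/mol leaves 82.8 kcal/mol, against 82.3 kcal/mol computed: 0.5 kcal/mol apart, inside the margin.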